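How close can a forecast made from the structures alone come to the calculated barrier and transition state of this step?

Let us go through it slowly, one item at a time. The forecaster could see the structures, the bonds that change, the level, the medium and what was asked. It could see no number from the calculation. So we begin where it began, with the drawing.

The step drawn here, read from left to right, is a [2+2] cycloaddition of two ketenes to a 4-alkylidene beta-lactone (the diketene type).

Partner A is `O=[C:5]=[CH:3]F`, which bears C3 and C5, and partner B is `CC(C)C=[C:7]=[O:9]`, which bears C7 and O9. Partner A carries a fluorine on C3, and C5 is its central carbon, double-bonded to an oxygen. In partner B, C7 is the central carbon, double-bonded to O9, and the next carbon along bears an isopropyl group. Two bonds form, C3-C7 and C5-O9. C3-C5 drops to a single bond, and C7-O9 drops to a single bond. The product, as drawn, holds a four-membered ring. A carbonyl oxygen stays on that ring, and an exocyclic double bond carries the isopropyl group.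

Now follow the forecaster's thinking. The forecaster pictured C3 as a nucleophilic end attacking the electrophilic carbon C7. It reasoned that C5-O9 would close later along the same path. The forecaster expected the fluorine on C3 to weaken that attack without stopping it. It expected the isopropyl group to make C7 a poorer electrophile. The forecaster argued that joining two molecules would add an entropic cost to the free energy. The forecaster inferred a free-energy barrier from these costs. It expected C3-C7 to be short at the transition state and C5-O9 to be still long. The forecaster reasoned that the average of the two bonds would sit midway along the path, so it judged the transition state central.

Now let us leave the forecast and turn to the optimised structure. Start with the new carbon-carbon bond. The structure has a C3-C7 distance of 1.86 Å at the transition state. The forecast of 2.05 Å for C3-C7 was 0.19 Å too long. The other new bond closes on O9. Here the structure has a C5-O9 distance of 2.55 Å. The forecast of 2.45 Å for C5-O9 was 0.10 Å too short, which counts as a hit. The path then arrives at a C3-C7 distance of 1.51 Å at the product end of the path and a C5-O9 distance of 1.39 Å.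

Next comes the question of how far each bond has travelled. By bond order is meant the Wiberg bond order in the IAO basis, by charge the IAO charge, at B3LYP-D3(BJ)/def2-SVP. The two new bonds stand at a bond order of 0.47 for C3-C7 at the transition state and a bond order of 0.11 for C5-O9. Inside the two original units the structure carries a bond order of 1.27 for C3-C5 and a bond order of 1.60 for C7-O9. C3-C7 has made 48% of its change in bond order, and C5-O9 has made 11% of its change in bond order. The two forming bonds have made 29% of their change in bond order on average. On the look of this structure, the blind forecast that the transition state would be central does not hold: this is an early transition state.

The motion across the saddle point deserves a glance as well. The saddle point carries a single imaginary frequency of 410i cm-1, and C3-C7 makes up 79% of the stretching of the two forming bonds in the imaginary mode. The path has a single stage, and along the path C3-C7 changes before C5-O9.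

Orbitals and the flow of charge are the next thing to look at. Partner A has the HOMO of partner A at -6.6 eV at B3LYP-D3(BJ)/def2-SVP and the LUMO of partner A at -2.3 eV at B3LYP-D3(BJ)/def2-SVP. Partner B has the HOMO of partner B at -6.2 eV at B3LYP-D3(BJ)/def2-SVP and the LUMO of partner B at -1.0 eV at B3LYP-D3(BJ)/def2-SVP. Set against each other, the gap from the HOMO of partner B to the LUMO of partner A at B3LYP-D3(BJ)/def2-SVP, 4.0 eV, is smaller than the gap from the HOMO of partner A to the LUMO of partner B at B3LYP-D3(BJ)/def2-SVP, 5.6 eV. Between the two molecules, partner A has given up 0.33 e of charge at the transition state, and partner B has taken up 0.33 e of charge at the transition state.

Last come the energies, which we kept back on purpose until the structures were clear. What follows is free energy (harmonic, 1 atm) at ωB97M-V/def2-TZVP on geometries from B3LYP-D3(BJ)/def2-SVP in the gas phase wherever nothing else is named, with each barrier counted from the separated molecules. For the step as a whole the calculation gives a reaction energy in free energy (harmonic, 1 atm) between the separate, relaxed molecules of the two sides at ωB97M-V/def2-TZVP//B3LYP-D3(BJ)/def2-SVP in the gas phase that comes to -23.7 kcal/mol. The climb to the saddle point is a barrier in free energy (harmonic, 1 atm) above the separated molecules at ωB97M-V/def2-TZVP//B3LYP-D3(BJ)/def2-SVP in the gas phase that comes to 27.2 kcal/mol. The blind forecast of 27.0 kcal/mol for the barrier in free energy (harmonic, 1 atm) above the separated molecules at ωB97M-V/def2-TZVP//B3LYP-D3(BJ)/def2-SVP in the gas phase was 0.2 kcal/mol too low, which counts as a hit.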